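Question: which bonds change in the step `[CH2:2]=[O+:1][O-:4].COc1cccc([CH:5]=[CH2:3])c1>>COc1cccc([C@@H:5]2[CH2:2][O:1][O:4][CH2:3]2)c1`, and how large is its reaction energy? In the smaller molecule, the methylene carbon C2 is drawn doubly bonded to O1, which bears the formal positive charge, and the terminal oxygen O4 bears the formal negative charge. In the other molecule, C5 carries one hydrogen and a benzene ring whose methoxy group stands meta to it, and C3 is the unsubstituted methylene end of the double bond C5-C3. As drawn, from left to right, this step is a 1,3-dipolar cycloaddition of a carbonyl oxide to an alkene. The right-hand side is one neutral molecule, with a saturated five-membered ring that holds three carbons and two adjacent oxygens. The methoxy-bearing benzene ring is a substituent on that ring. Two bonds form: C2-C5 joins the two molecules through carbon, and O4-C3 joins them through the terminal oxygen and the methylene end. C2-O1 drops to a single bond, and C5-C3 drops to a single bond. The formal charges on O1 and O4 are gone on the product side. C5 ends up bonded to both methylene carbons of the ring, C2 and C3, each of which also holds one of the two oxygens. C5 is drawn with a stereo mark, but it is not a stereocentre: only the atom labels tell its two ring arms apart.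

For both reaction energies the reactant side's energy is taken off the product side's: a difference between the separate, relaxed molecules of the two sides; a single level serves throughout, B3LYP-D3(BJ)/def2-SVP in the gas phase, for geometries and harmonic frequencies too; throughout this class two molecules become one; each species counts as an ideal gas at 1 atm, 298.15 K. This step's reaction energy is -65.4 kcal/mol in electronic energy and -47.1 kcal/mol in free energy: a correction of +18.3 kcal/mol. Two molecules end as one, so free motion has turned into vibration: the entropy term alone comes to +14.2 kcal/mol; beside the entropy term stands +4.1 kcal/mol of zero-point energy and thermal enthalpy. Over all 22,021 computed steps in which two molecules become one, whatever their class, none larger than 28 non-hydrogen atoms, the median correction is +18.1 kcal/mol, four in five from +16.1 kcal/mol to +19.7 kcal/mol; so a step of no known class is estimated by its electronic reaction energy plus 18.1 kcal/mol, with 2.0 kcal/mol as the margin. That count is mostly of cycloadditions, though, and a whole class of any kind can lie outside its margin, often at about 15 kcal/mol. Narrowed to this class (241 counted steps) the median correction is +17.9 kcal/mol and four in five fall between +17.2 kcal/mol and +18.6 kcal/mol; the step told here stands inside that range. For a further step of the class: add 17.9 kcal/mol to its electronic reaction energy to obtain the one in free energy; margin 0.7 kcal/mol (how far that range reaches from its median); neither margin says how accurate a reaction energy is at this level: each measures the spread of the correction. On this step, by the count of molecules alone, -65.4 kcal/mol plus 18.1 kcal/mol gives -47.3 kcal/mol, 0.2 kcal/mol from the computed -47.1 kcal/mol: inside the count's margin of 2.0 kcal/mol. By the class's median, -65.4 kcal/mol plus 17.9 kcal/mol, the estimate for this step is -47.5 kcal/mol: a gap of 0.4 kcal/mol to the computed -47.1 kcal/mol, inside the class's margin of 0.7 kcal/mol; on this step the rule by the count of molecules is the closer of the two.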